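The ring in which the bonds change has five atoms, and it can be read straight off the reaction: `COC(=O)[CH:3]=[N+:4]=[N-:2].[CH2:7]=[S:5]>>COC(=O)[C@@H:3]1[N:4]=[N:2][CH2:7][S:5]1`. Going round it, C3 is joined to N4, N4 to N2, N2 to C7, C7 to S5, and S5 back to C3. Two of those links are new: C3-S5 forms and N2-C7 forms. C3-N4 drops to a single bond, and S5-C7 drops to a single bond. The partner reaction has the same five atoms: `[CH2:3]=[N+:4]=[N-:2].[CH2:7]=[S:5]>>[CH2:3]1[N:4]=[N:2][CH2:7][S:5]1`. The one change is the group on C3, a methoxycarbonyl group in one reaction and a hydrogen in the other. C3 gains a bond in this step, and the group sits directly on that atom.

A chemist planning this pair has some plain questions. How high is the barrier with each group on C3? Do both new bonds feel the change, or only the one at C3? How far has each bond come at the transition state, and where does each reaction end?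

Start with the barrier. Barriers are counted from the separated molecules; unless something else is named they are given in electronic energy, in the gas phase, at ωB97M-V/def2-TZVP//B3LYP-D3(BJ)/def2-SVP. For this pair, going from the hydrogen member to the methoxycarbonyl member raises the barrier in electronic energy above the separated molecules at ωB97M-V/def2-TZVP//B3LYP-D3(BJ)/def2-SVP in the gas phase by 4.8 kcal/mol, from 0.2 kcal/mol to 5.0 kcal/mol.

Now the transition states, one bond at a time. The group stands on C3. The next bond to ask about is C3-S5, the new bond at that carbon. The calculation finds that C3-S5 at the transition state of the hydrogen member, 2.48 Å, and that bond at the transition state of the methoxycarbonyl member, 2.45 Å, are about the same. The other new bond joins N2 to C7, and there N2-C7 at the transition state of the methoxycarbonyl member, 2.17 Å, is shorter than that bond at the transition state of the hydrogen member, 2.29 Å.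

The bond orders are of Wiberg's kind, in the IAO basis, at B3LYP-D3(BJ)/def2-SVP. On that count, the mean share of their change in bond order that the two forming bonds have made at the transition state of the methoxycarbonyl member, 35%, is larger than that at the transition state of the hydrogen member, 27%, and the transition state is early in both members. Which new bond has come further in each member? At the transition state of the hydrogen member, C3-S5 and N2-C7 are about equally far along, and N2-C7 and C3-S5 are about equally far along at the transition state of the methoxycarbonyl member. How evenly do the two change? In the optimised structures, the synchronicity at the transition state of the methoxycarbonyl member, 0.99, is larger than that at the transition state of the hydrogen member, 0.93.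

And where does each reaction end? For the finished ring, the reaction energy in electronic energy between the separate, relaxed molecules of the two sides at ωB97M-V/def2-TZVP//B3LYP-D3(BJ)/def2-SVP in the gas phase for the hydrogen member, -41.0 kcal/mol, is lower than that for the methoxycarbonyl member, -32.9 kcal/mol.

Does the barrier go along with the N2-C7 distance at the transition state?

In this pair the lower barrier in electronic energy above the separated molecules at ωB97M-V/def2-TZVP//B3LYP-D3(BJ)/def2-SVP in the gas phase goes with the longer N2-C7 distance at the transition state.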